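`C[N+:7]([B-:2](F)(F)[CH2:1][C:9](c1c(F)c(F)c(F)c(F)c1F)=[CH2:4])=[CH2:8]>>C[N:7]([B:2](F)F)[CH2:8][CH2:4][C:9](c1c(F)c(F)c(F)c(F)c1F)=[CH2:1]`

`C[N+:7]([B-:2](F)(F)[CH2:1][C:9](c1cccnc1)=[CH2:4])=[CH2:8]>>C[N:7]([B:2](F)F)[CH2:8][CH2:4][C:9](c1cccnc1)=[CH2:1]`

Each of the two reactions drawn here, read from left to right, is a transfer of the allyl group from boron to the imine carbon within the adduct of an allylborane with an imine, over a ring of six, giving an aminoborane.

The single change between the two structures is the group on C9: the pentafluorophenyl member carries a benzene ring with five fluorine atoms there, and the 3-pyridyl member carries a 3-pyridyl ring. Everything else is drawn alike. Each reactant holds a boron atom, B2, with two fluorine atoms and a formal negative charge, bonded to the methylene carbon C1 and to the nitrogen N7. N7 carries a formal positive charge, a methyl group and a double bond to the methylene carbon C8. C1 is joined to C9, and C9 is doubly bonded to the terminal methylene carbon C4. The reacting atoms, taken in order around the ring, are B2, N7, C8, C4, C9 and C1.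

In both members, C4-C8 forms and C1-B2 breaks, while C9-C1 rises to a double bond, C4-C9 drops to a single bond and N7-C8 drops to a single bond. The varied group stands on C9, the central atom of the allyl unit, next to C4 and next to C1, the two atoms at the ends of that unit.

Each product is a neutral aminoborane. N7 bears the methyl group, C8 and B2, and B2 keeps its two fluorine atoms and has three neighbours. From N7 a chain runs through C8 and C4 to C9, and C1 is the terminal methylene carbon of an alkene that still carries the varied group on C9.

The geometries come from B3LYP-D3(BJ)/def2-SVP for both kinds of energy, the harmonic frequencies from the same level; two barriers that lie 1.0 kcal/mol or less apart count as too close to call; the two barriers have the same kind of zero: the reactant at its lowest located minimum; the barriers are given at B3LYP-D3(BJ)/def2-SVP, in the gas phase, all of them; 298.15 K and 1 atm, ideal gas, are the conditions of the free energies.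

In electronic energy, the pentafluorophenyl member has a barrier of 7.1 kcal/mol and the 3-pyridyl member one of 4.2 kcal/mol; the gap is 2.9 kcal/mol, and the lower barrier is the 3-pyridyl member's.

The pentafluorophenyl member comes to a barrier of 8.6 kcal/mol in free energy, the 3-pyridyl member to one of 5.9 kcal/mol, a gap of 2.7 kcal/mol with the 3-pyridyl member as the lower.

Going from electronic energy to free energy, the barrier of the pentafluorophenyl member moves by +1.5 kcal/mol, that of the 3-pyridyl member by +1.7 kcal/mol; the gap, the 3-pyridyl member's barrier less the pentafluorophenyl member's, goes from -2.9 kcal/mol to -2.7 kcal/mol: a move of 0.2 kcal/mol.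

Among 101 counted pairs that 97 reactions of the class form, the median size of a barrier's move is 1.6 kcal/mol, that of a gap's move 0.3 kcal/mol; 0.7 kcal/mol or less is the move of eight gaps in ten; counted over the 71 pairs whose gap is called in electronic energy: the same order in free energy in 64, the other order in none, too close to call in 7; the count takes in this pair too.

If a further pair of this class is in question, the gap in electronic energy stands for the gap in free energy, give or take 0.7 kcal/mol in eight cases of ten; a single barrier is another matter: its median move, 1.6 kcal/mol, is at least twice the gap's, 0.3 kcal/mol; how true the harmonic treatment is lies outside these numbers.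

This pair's own move of the gap, 0.2 kcal/mol, lies within the 0.7 kcal/mol that covers eight cases of ten; the order of the two holds, with the 3-pyridyl member the lower in electronic energy as in free energy.

How often such an estimate holds was counted on some computed cases of the class; for further cases it may hold less often.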